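`CC(C)C[C:5]#[C:8][CH2:7][N+:1](C)(C)[O-:2]`

Only one thing differs between these two: the group on C5. It is isobutyl in `CC(C)CC#CC[N+](C)(C)[O-]` and cyclopentyl in `C[N+](C)([O-])CC#CC1CCCC1`, and the rest of the molecule is the same in both.

Drawn with labels, the isobutyl step is `CC(C)C[C:5]#[C:8][CH2:7][N+:1](C)(C)[O-:2]>>CC(C)C[C:5](=[C:8]=[CH2:7])[O:2][N:1](C)C`. The cyclopentyl step has the same atoms changing: `C[N+:1](C)([O-:2])[CH2:7][C:8]#[C:5]C1CCCC1>>C[N:1](C)[O:2][C:5](C1CCCC1)=[C:8]=[CH2:7]`. Reading the drawing: C5-O2 forms and C7-N1 breaks. O2 keeps its bond to N1, and the formal charges on N1 and O2 are gone in the product. The triple bond C5-C8 ends as a double bond, and C8-C7 rises to a double bond.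

So the changed group stands directly on an atom that gains a bond. C7, the carbon that parts from N1, is separated from C5 by C8.

Open questions for later me. How high is the barrier with each group? Does the swap show up at the bond on C5 alone, or at C7-N1 as well? Where does each step end?

For the energies below, energies are given in electronic energy at ωB97M-V/def2-TZVP//B3LYP-D3(BJ)/def2-SVP in the gas phase and a barrier is counted from the reactant at its lowest located minimum, unless something else is named. Barrier comparison: from the cyclopentyl member to the isobutyl member the barrier in electronic energy above the reactant at its lowest located minimum at ωB97M-V/def2-TZVP//B3LYP-D3(BJ)/def2-SVP in the gas phase goes up by 1.2 kcal/mol, from 22.5 kcal/mol to 23.7 kcal/mol.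

On to the saddle points, and a note on conventions: charges are IAO charges and bond orders are Wiberg bond orders in the IAO basis, at B3LYP-D3(BJ)/def2-SVP. The new bond on the changed carbon comes up for inspection now, and in the optimised structures C5-O2 at the transition state of the isobutyl member, 2.15 Å, is shorter than that bond at the transition state of the cyclopentyl member, 2.19 Å. Across C8, at the breaking bond, C7-N1 at the transition state of the isobutyl member, 2.04 Å, is longer than that bond at the transition state of the cyclopentyl member, 2.00 Å.

Which of the two bonds has come further within each member? At the transition state of the isobutyl member, C5-O2 is less advanced than C7-N1, and C7-N1 is further along than C5-O2 at the transition state of the cyclopentyl member.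

And where on the path does the saddle point lie? In the calculation, the transition state is early in both members.

Next, the four atoms that carry the change, C5, C7, N1 and O2: the two members are about the same in the charge on C5, the charge on C7, the charge on N1 and the charge on O2, all at the transition state.

Where does each step end? The reaction energy in electronic energy between the reactant and the product, each at its lowest located minimum at ωB97M-V/def2-TZVP//B3LYP-D3(BJ)/def2-SVP in the gas phase for the cyclopentyl member, -13.4 kcal/mol, and that for the isobutyl member, -12.8 kcal/mol, are about the same.

I also want the pair of barriers from the geometry optimisation, where the barrier in electronic energy above the reactant at its lowest located minimum at B3LYP-D3(BJ)/def2-SVP in the gas phase for the cyclopentyl member, 13.1 kcal/mol, and that for the isobutyl member, 13.5 kcal/mol, are about the same.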